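The question is how high the barrier of the step `CC(=O)N(C)[C:5]1=[CH:4][CH:8]=[CH:2][C@H:6]1[SiH:7](C)C>>CC(=O)N(C)[C:5]1=[CH:6][C@H:2]([SiH:7](C)C)[CH:8]=[CH:4]1` is, and by how much the number differs from level to level.

Start with the structures as drawn. C6 is the one saturated carbon of the five-membered ring, and it carries the dimethylsilyl group through Si7 and also one hydrogen. Its ring neighbours are C5 and C2. C5 carries the amide nitrogen, which bears a methyl group and an acetyl group, while C2 carries one hydrogen. The ring double bonds lie between C5 and C4 and between C8 and C2. In the product, C2 is the saturated carbon that holds Si7, and the double bonds lie between C5 and C6 and between C8 and C4. Si7-C6 breaks and Si7-C2 forms in the same step. C6-C5 rises to a double bond, C8-C4 rises to a double bond, C2-C8 drops to a single bond and C4-C5 drops to a single bond. The step drawn here, read from left to right, is a [1,5]-sigmatropic shift of a silyl group around a cyclopentadiene ring.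

The saddle point and the minima on both sides were optimised at B3LYP-D3(BJ)/def2-SVP, and each other level named below is a single point on those geometries. Three things are open. How high is the barrier at the level of the geometries? What reaction energy separates the two sides? How far from that barrier does each other level stand?

Barriers are counted from the reactant at its lowest located minimum; unless something else is named they are given in electronic energy, in the gas phase, at B3LYP-D3(BJ)/def2-SVP. The calculation finds a barrier in electronic energy above the reactant at its lowest located minimum at B3LYP-D3(BJ)/def2-SVP in the gas phase that comes to 15.7 kcal/mol. For the two sides it has a reaction energy in electronic energy between the separate, relaxed molecules of the two sides at B3LYP-D3(BJ)/def2-SVP in the gas phase that comes to 2.5 kcal/mol.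

The first change concerns the basis set alone. What barrier comes with it? On those geometries the calculation returns a barrier in electronic energy above the reactant at its lowest located minimum at B3LYP-D3(BJ)/def2-TZVP//B3LYP-D3(BJ)/def2-SVP in the gas phase that comes to 15.8 kcal/mol. Beside it stands a reaction energy in electronic energy between the separate, relaxed molecules of the two sides at B3LYP-D3(BJ)/def2-TZVP//B3LYP-D3(BJ)/def2-SVP in the gas phase that comes to 2.2 kcal/mol. Going from B3LYP-D3(BJ)/def2-SVP to B3LYP-D3(BJ)/def2-TZVP//B3LYP-D3(BJ)/def2-SVP, in electronic energy in the gas phase, moves the barrier, counted from the reactant at its lowest located minimum, by 0.0 kcal/mol, which counts as about the same.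

What barrier belongs to the next level? On the same geometries the answer is a barrier in electronic energy above the reactant at its lowest located minimum at B3LYP/6-31G(d)//B3LYP-D3(BJ)/def2-SVP in the gas phase that comes to 14.7 kcal/mol. For the two sides there is a reaction energy in electronic energy between the separate, relaxed molecules of the two sides at B3LYP/6-31G(d)//B3LYP-D3(BJ)/def2-SVP in the gas phase that comes to 1.2 kcal/mol. Going from B3LYP-D3(BJ)/def2-SVP to B3LYP/6-31G(d)//B3LYP-D3(BJ)/def2-SVP, in electronic energy in the gas phase, lowers the barrier, counted from the reactant at its lowest located minimum, by 1.1 kcal/mol.

Now come the other two levels. What does the first of them give for this saddle point? On those geometries it yields a barrier in electronic energy above the reactant at its lowest located minimum at M06-2X/def2-TZVP//B3LYP-D3(BJ)/def2-SVP in the gas phase that comes to 13.4 kcal/mol. The two sides are separated by a reaction energy in electronic energy between the separate, relaxed molecules of the two sides at M06-2X/def2-TZVP//B3LYP-D3(BJ)/def2-SVP in the gas phase that comes to 2.4 kcal/mol. Going from B3LYP-D3(BJ)/def2-SVP to M06-2X/def2-TZVP//B3LYP-D3(BJ)/def2-SVP, in electronic energy in the gas phase, lowers the barrier, counted from the reactant at its lowest located minimum, by 2.3 kcal/mol.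

One level remains. What stands there for the barrier? On the same geometries the calculation has a barrier in electronic energy above the reactant at its lowest located minimum at ωB97X-D/def2-SVP//B3LYP-D3(BJ)/def2-SVP in the gas phase that comes to 15.7 kcal/mol. Between the two sides lies a reaction energy in electronic energy between the separate, relaxed molecules of the two sides at ωB97X-D/def2-SVP//B3LYP-D3(BJ)/def2-SVP in the gas phase that comes to 2.0 kcal/mol. Going from B3LYP-D3(BJ)/def2-SVP to ωB97X-D/def2-SVP//B3LYP-D3(BJ)/def2-SVP, in electronic energy in the gas phase, moves the barrier, counted from the reactant at its lowest located minimum, by 0.1 kcal/mol, which counts as about the same.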